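At the reactant end of the path, before any bond has started to change, the whole step can be read from its drawing: `CN(C)c1ccc([C@@H:8]2[CH:6]=[CH:5][CH2:7]2)cc1>>CN(C)c1ccc(/[CH:8]=[CH:6]/[CH:5]=[CH2:7])cc1`.

As drawn, from left to right, this step is an electrocyclic ring opening of a cyclobutene.

What is the reactant? It holds a four-membered carbon ring, and that ring carries a benzene ring as its one substituent. Going round the four atoms by their labels, C8 is joined to C6, C6 is doubly bonded to C5, C5 is joined to C7, and C7 closes back onto C8. C8 is drawn with a defined configuration, and C7 is a methylene carbon.

What is the product? It is an open chain of the same four carbons, now in the order C8, C6, C5, C7. Double bonds stand at C8-C6 and C5-C7, with a single bond at C6-C5 between them. C7 is the methylene end of the chain, and C8 is the end that bears the benzene ring. The double bond at C8-C6 is drawn trans: the benzene ring on C8 and the carbon C5 on C6 stand on opposite sides of it.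

Which bonds change? C8-C7 breaks, and this is the one bond lost in the step. C8-C6 rises to a double bond. C5-C7 rises to a double bond. C6-C5 drops to a single bond. No bond forms between atoms that were unbonded in the reactant, and no hydrogen moves from one carbon to another.

What do the reacting atoms bear? C8 carries one hydrogen and the benzene ring, and that substituent stays on C8 from one end of the step to the other. In the para position of the benzene ring, opposite C8, stands a dimethylamino group, whose nitrogen carries two methyl groups. C6 and C5 each carry one hydrogen, and C7 carries two. The breaking bond therefore joins a carbon that bears the substituted benzene ring to a methylene carbon that bears hydrogens alone, and the two new double bonds end in those same two carbons.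

Energies are electronic, at B3LYP-D3(BJ)/def2-SVP in the gas phase, counted from the minimum at the reactant end of the path; how far a bond has come means the share made of its change in Wiberg bond order between the path's two ends. 25.7 kcal/mol up to the saddle point, -14.9 kcal/mol from end to end of the path. At the saddle point C8-C7 measures 2.14 Å (bond order 0.57).

The breaking bond has come 45% of its way at the saddle point; the 210 steps of its class computed alike show a median of 45%, eight of ten between 41% and 49%: this step lies inside that span. Halved at the median of their reaction energies, -9.5 kcal/mol, these steps show a median of 46% at the saddle points of the more downhill half and of 43% in the other half: 3 points apart, the more downhill half the further along, but step by step no tie bears it out (a correlation of +0.08 between reaction energy and progress): in this class the two halves do not part clearly; this step is of the more downhill half. Beside two other classes computed alike, from the most downhill on, each with its median reaction energy and the median of how far the bonds have come at its saddle points: an intramolecular Diels-Alder reaction, 166 steps: -36.3 kcal/mol, 35%; a hetero-Diels-Alder reaction of a heterodiene with an alkene, 165 steps: -29.0 kcal/mol, 35%; this step's class, 210 steps: -9.5 kcal/mol, 45%. In this step's class the bonds have come within 4 points of the class's median in eight of ten or more of the steps: so much to allow for on a next step of the class.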